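`O=C[C@@H:3]1[CH:9]=[CH:5][O:6]1`

The bonds at issue are O6-C3, O6-C5, C9-C3 and C5-C9, all four of them ring bonds of the reactant in `O=C[C@@H:3]1[CH:9]=[CH:5][O:6]1>>O=C/[CH:3]=[CH:9]/[CH:5]=[O:6]`. As drawn, from left to right, this step is a four-electron ring opening of a 2H-oxete. The reactant has a four-membered ring of three carbons and one oxygen, in the sequence C3, C9, C5, O6. O6 is joined to C3 and to C5 by single bonds. C3 is the one saturated ring atom: it carries a hydrogen and a formyl group, whose carbon lies outside the ring, and it is a stereocentre. C9 and C5 each carry one hydrogen and share the double bond of the ring, and C5 also bears the ring oxygen. The formyl group is attached to C3 by a single bond and has its own carbon-oxygen double bond; these two bonds stand outside the change. One bond breaks: O6-C3, and the ring opens there. No bond forms between atoms that were apart. The other three ring bonds remain and change their order. O6-C5 rises to a double bond, C9-C3 rises to a double bond, and C5-C9 drops to a single bond. Every hydrogen stays on its carbon. The product `O=C/[CH:3]=[CH:9]/[CH:5]=[O:6]` is an open chain: C5 now bears a hydrogen and the doubly bonded O6 as a new aldehyde group, C3 and C9 hold the new carbon-carbon double bond, drawn trans, and the stereocentre at C3 is gone. Both barriers are electronic energies in the gas phase, counted from the reactant at its lowest located minimum, on geometries from B3LYP-D3(BJ)/def2-SVP. This step's barrier reads 27.1 kcal/mol at B3LYP/def2-SVP and 27.0 kcal/mol at B3LYP-D3(BJ)/def2-SVP, a move by -0.1 kcal/mol. Over 206 steps of the class, computed alike, that change has a median of -0.5 kcal/mol; its middle eight tenths run from -0.9 kcal/mol to 0.0 kcal/mol: this step lies inside that span. The class's median move, -0.5 kcal/mol, is small: what counts on a next step of this class computed alike is the allowance: the barrier at B3LYP/def2-SVP with the median added came within 0.5 kcal/mol of the barrier at B3LYP-D3(BJ)/def2-SVP in eight of ten or more of these steps. For this step the sum is 26.6 kcal/mol and the barrier at B3LYP-D3(BJ)/def2-SVP 27.0 kcal/mol: 0.4 kcal/mol apart, within the allowance.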